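How high is the barrier of the step `COC(=O)C[C:5]1=[CH:9][C@@:3](C)([C:1](=O)OC)[CH:6]=[CH:8]1>>COC(=O)C[C:5]1=[CH:8][C@H:6]([C:1](=O)OC)[C:3](C)=[CH:9]1`, and what does that number depend on?

As drawn, C3 is the one saturated ring carbon of the reactant, and it carries a methyl group and the ester group whose carbonyl carbon is C1. Its ring neighbour C6 bears one hydrogen and is double-bonded to C8. C5 carries a side chain with a second ester group and is double-bonded to C9. On the way to the product, C1-C3 breaks and C1-C6 forms, so C6 becomes the saturated ring carbon and C3 a trigonal one that keeps its methyl group. C3-C9 rises to a double bond and C8-C5 rises to a double bond; C6-C8 drops to a single bond and C5-C9 drops to a single bond.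

As drawn, from left to right, this step is a [1,5]-sigmatropic shift of an acyl group around a cyclopentadiene ring.

The forecaster reasoned that an ester carbon would be a good migrating group. It reasoned that the carbonyl pi system could accept electron density in the cyclic transition state and that this would stabilise partial bonding to C3 and C6 at once. The side chain on C5 was expected to have only a small effect. The forecaster expected the product to lie below the reactant. It reasoned that two substituents on one tetrahedral carbon would be compressed in the reactant. The methyl group on a trigonal carbon should stabilise the diene, and the ester should share its carbon only with a hydrogen in the product. The forecaster assumed that conjugation of the diene with the ester would be absent on both sides.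

For what follows, unless something else is named, an energy here is an electronic energy at ωB97M-V/def2-TZVP on geometries from B3LYP-D3(BJ)/def2-SVP in the gas phase, and a barrier is counted from the reactant at its lowest located minimum. On that count the calculation arrives at a barrier of 29.5 kcal/mol in electronic energy above the reactant at its lowest located minimum at ωB97M-V/def2-TZVP//B3LYP-D3(BJ)/def2-SVP in the gas phase. The blind forecast of 28.0 kcal/mol for the barrier in electronic energy above the reactant at its lowest located minimum at ωB97M-V/def2-TZVP//B3LYP-D3(BJ)/def2-SVP in the gas phase was 1.5 kcal/mol too low, which counts as a hit.

A second starting point lies on the path itself, and there the step has a barrier of 29.5 kcal/mol in electronic energy above the minimum at the reactant end of the path at ωB97M-V/def2-TZVP//B3LYP-D3(BJ)/def2-SVP in the gas phase.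

The level of theory is the next thing to vary. Side by side, on the geometries optimised at B3LYP-D3(BJ)/def2-SVP, the saddle point's and those of the minima on both sides, the barrier in electronic energy above the reactant at its lowest located minimum in the gas phase comes to 26.5 kcal/mol at B3LYP-D3(BJ)/def2-SVP, 26.8 kcal/mol at M06-2X/6-31G(d), 24.8 kcal/mol at PBE0-D3(BJ)/def2-SVP and 29.5 kcal/mol at ωB97M-V/def2-TZVP. Going from B3LYP-D3(BJ)/def2-SVP to M06-2X/6-31G(d)//B3LYP-D3(BJ)/def2-SVP, in electronic energy in the gas phase, moves the barrier, counted from the reactant at its lowest located minimum, by 0.3 kcal/mol, which counts as about the same. Going from B3LYP-D3(BJ)/def2-SVP to PBE0-D3(BJ)/def2-SVP//B3LYP-D3(BJ)/def2-SVP, in electronic energy in the gas phase, lowers the barrier, counted from the reactant at its lowest located minimum, by 1.7 kcal/mol.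

Where the step leads comes last. The path ends with a reaction energy of -2.6 kcal/mol in electronic energy between the minima at the two ends of the path at ωB97M-V/def2-TZVP//B3LYP-D3(BJ)/def2-SVP in the gas phase. The calculation also has a reaction energy of -3.4 kcal/mol in electronic energy between the minima at the two ends of the path at B3LYP-D3(BJ)/def2-SVP in the gas phase. The two sides show a reaction energy of -2.5 kcal/mol in electronic energy between the separate, relaxed molecules of the two sides at ωB97M-V/def2-TZVP//B3LYP-D3(BJ)/def2-SVP in the gas phase. The blind forecast of -4.0 kcal/mol for the reaction energy in electronic energy between the separate, relaxed molecules of the two sides at ωB97M-V/def2-TZVP//B3LYP-D3(BJ)/def2-SVP in the gas phase was 1.5 kcal/mol too low, which counts as a hit.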